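Notes to self on one step: `CO[C:8](=O)[C@@:5]1(C)[CH:4]=[CH:7][CH:3]=[C:9]1[N+](=O)[O-]>>CO[C:8](=O)[C@@H:4]1[C:5](C)=[C:9]([N+](=O)[O-])[CH:3]=[CH:7]1`.

The forecaster pictured the carbonyl carbon C8 of the ester group moving over the C5-C4 edge of the ring in one concerted motion. It pictured C8 partly bonded to both ring carbons midway. As drawn, from left to right, this step is a [1,5]-sigmatropic shift of an acyl group around a cyclopentadiene ring.

First, the drawing. The ring has five carbons. Going round from the quaternary centre they are C5, C4, C7, C3 and C9. C5 carries the methyl group and the ester group, and C9 beside it carries the nitro group. C4, C7 and C3 each carry one hydrogen. Double bonds are drawn at C4-C7 and C3-C9. On the way to the product C8-C5 breaks and C8-C4 forms. C5-C9 rises to a double bond and C7-C3 rises to a double bond, while C4-C7 drops to a single bond and C3-C9 drops to a single bond. In the product C4 carries a hydrogen and the ester group, C5 keeps its methyl group and C9 keeps its nitro group. The ester group stays whole, and only its link to the ring moves.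

Now the expectations. The forecaster reasoned that a carbonyl carbon should be a good migrating group. It argued that the empty pi-star orbital of the carbonyl could interact with the ring pi system during the transit. The forecaster pictured a saddle point with some character of an acyl cation bridging a cyclopentadienyl anion. The nitro group on C9 should stabilise that anionic character in the ring, and it should lower the barrier as well. The forecaster then looked at the product end. It pictured C5 as trigonal there, with the methyl and nitro groups on a tetrasubstituted double bond conjugated into the diene. It expected the ester group to rest comfortably on a secondary carbon. The forecaster concluded that the step would be clearly exothermic. The forecaster inferred that the saddle point would lie on the reactant side, with the breaking bond C8-C5 shorter than the forming bond C8-C4. The forecaster expected an early transition state and a barrier kept down by these features.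

How high is the climb? Unless something else is named, barriers are counted from the minimum at the reactant end of the path and given in electronic energy, in the gas phase, at B3LYP-D3(BJ)/def2-TZVP//B3LYP-D3(BJ)/def2-SVP. The calculation puts the shift at a barrier of 27.1 kcal/mol in electronic energy above the minimum at the reactant end of the path at B3LYP-D3(BJ)/def2-TZVP//B3LYP-D3(BJ)/def2-SVP in the gas phase. The blind forecast of 21.0 kcal/mol for the barrier in electronic energy above the minimum at the reactant end of the path at B3LYP-D3(BJ)/def2-TZVP//B3LYP-D3(BJ)/def2-SVP in the gas phase lies 6.1 kcal/mol under the calculated value. Across the whole step the computed profile arrives at a reaction energy that comes to -2.0 kcal/mol in electronic energy between the minima at the two ends of the path at B3LYP-D3(BJ)/def2-TZVP//B3LYP-D3(BJ)/def2-SVP in the gas phase. The path has a single stage.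

What does the geometry look like along the way? The bond that breaks starts out as C8-C5 measuring 1.54 Å at the reactant end of the path, and the saddle point has C8-C5 measuring 1.93 Å at the transition state. The forecast of 2.05 Å for C8-C5 is 0.12 Å longer than the calculated value and counts as a hit. Tracing the new bond back from the other end, the optimised structures have C8-C4 measuring 1.53 Å at the product end of the path and C8-C4 measuring 1.93 Å at the transition state. The forecast of 2.15 Å for C8-C4 is 0.22 Å longer than the calculated value. C8-C4 at the transition state, 1.93 Å, and C8-C5, 1.93 Å, are about the same.

How far have the bonds come? The charges are IAO charges and the bond orders are of Wiberg's kind, in the IAO basis, at B3LYP-D3(BJ)/def2-SVP. The two bonds to C8 carry a bond order of 0.40 for C8-C4 at the transition state and a bond order of 0.40 for C8-C5. Around the ring the same structure has a bond order of 1.27 for C5-C9 and a bond order of 1.46 for C7-C3, along with a bond order of 1.34 for C4-C7 and a bond order of 1.36 for C3-C9. For the atoms in the middle of the move, C8 carries 0.52 e on C8 at the reactant end of the path and 0.52 e on C8 at the transition state. C5 has -0.02 e on C5 at the reactant end of the path and 0.03 e on C5 at the transition state. C4 has -0.10 e on C4 at the reactant end of the path and -0.12 e on C4 at the transition state. C8-C5 has made 57% of its change in bond order, and C8-C4 has made 42% of its change in bond order. On average the two forming and breaking bonds stand at 49% of their change in bond order. As for the position of the saddle point, the blind forecast that the transition state would be early does not hold: the saddle point is central.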